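Reading the drawing, `NC(N)=[N+:9]([O-:7])[CH3:8]>>NC(N)=[N:9][O:7][CH3:8]`: N9 carries the methyl carbon C8 and the oxygen O7, and a double bond ties it to a carbon that holds two amino groups.

A carbon-oxygen bond forms and a carbon-nitrogen bond breaks: this pattern the step shares with the other members of its class, steps that start from one molecule, all from a public data set, all recomputed at one level. In the steps of one class the same bonds change and the same ones share an atom; the members have at most 10 non-hydrogen atoms.

The reactant is an open-chain molecule of six non-hydrogen atoms. N9 has three neighbours, C8, O7 and the diamino carbon, and it bears a formal positive charge. O7 is bonded to N9 alone and bears a formal negative charge, so the two charges sit on neighbouring atoms and the molecule as a whole is neutral. C8 has three hydrogens and N9 as its one heavy neighbour. The two amino groups stand on the carbon next to N9, each nitrogen two bonds from N9. C8-N9 breaks and C8-O7 forms, which shifts the methyl group from N9 to the adjacent O7. In the product, a methoxy group sits on N9: O7 now bears C8 and N9, N9 now bears O7 and the double bond to the diamino carbon, and both atoms are formally uncharged.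

The two barriers told here count from the minimum at the reactant end of the path; in this class one molecule passes through the saddle point; all at B3LYP-D3(BJ)/def2-SVP in the gas phase, the geometries and harmonic frequencies too. A barrier with zero-point energy is the electronic barrier plus the change in the energy that vibrations retain at absolute zero. This step has an electronic barrier of 67.6 kcal/mol; with zero-point energy it stands at 65.4 kcal/mol: a correction of -2.2 kcal/mol. Four in five of 137 counted steps of the class show a correction from -2.7 kcal/mol to -0.9 kcal/mol, median -2.1 kcal/mol; this step's correction lies inside that range. A margin of 1.2 kcal/mol around the electronic barrier less 2.1 kcal/mol took in at least four in five of these steps: keep it for a further step. Tried on this step: 67.6 kcal/mol with 2.1 kcal/mol taken off comes to 65.5 kcal/mol; the calculation gives 65.4 kcal/mol: 0.1 kcal/mol off, inside the margin.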